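What the forecaster could see: the structures, the list of bonds that change, and the level and medium of the calculation. What it could not see: any energy, length, bond order or charge. The reaction as drawn is `NC(C[CH:8]=[CH2:4])[CH:5]([OH:2])[CH3:3]>>NC(C[CH:8]([CH3:4])[CH3:3])[CH:5]=[O:2]`.

Reading the labels: in the reactant, C5 carries the hydroxyl group O2-H2 and the methyl carbon C3. C5 is joined to the amine carbon, and a methylene group links that carbon to C8. C8 and C4 form the terminal alkene. Two bonds form, C4-H2 and C8-C3, and two break, O2-H2 and C3-C5. C5-O2 rises to a double bond and C8-C4 drops to a single bond. In the product, C5 is a carbonyl carbon and C8 carries two methyl groups, C3 and C4. The reacting atoms form a ring of six atoms at the transition state.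

The forecaster mistook the step for a carbon analogue of a retro-ene fragmentation with a methyl walking in place of a hydrogen; as drawn, both the methyl and a hydrogen move in a double group transfer, and nothing fragments. It reasoned that a methyl moving in a pericyclic way would cost more than a hydrogen doing the same. The forecaster argued that a saturated carbon had no spherical orbital to bond to two partners at once. It expected a flattened geometry with poor overlap on both sides. The barrier should then lie well above those of ordinary retro-ene steps that move a hydrogen. The forecaster pictured C3 suspended between C5 and C8 with a weak bond to each. That picture should leave C3-C5 long at the transition state. The forecaster expected the hydrogen transfer to be less advanced than the carbon motion, with the new C4-H2 contact still stretched. It reasoned that the step would trade one carbon-carbon single bond for another, an oxygen-hydrogen bond for a carbon-hydrogen bond, and an alkene pi bond for a carbonyl pi bond. The forecaster concluded that this trade would be mildly exothermic and that the saddle should sit near the middle of the path, neither clearly early nor late.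

Now the calculation. Energies are given in electronic energy at M06-2X/def2-TZVP//B3LYP-D3(BJ)/def2-SVP in the gas phase, unless something else is named, and a barrier is counted from the minimum at the reactant end of the path. The step as a whole has a reaction energy in electronic energy between the minima at the two ends of the path at M06-2X/def2-TZVP//B3LYP-D3(BJ)/def2-SVP in the gas phase that comes to -8.6 kcal/mol. For the barrier itself the calculation gives an 89.7 kcal/mol barrier in electronic energy above the minimum at the reactant end of the path at M06-2X/def2-TZVP//B3LYP-D3(BJ)/def2-SVP in the gas phase. The blind forecast of 58.0 kcal/mol for the barrier in electronic energy above the minimum at the reactant end of the path at M06-2X/def2-TZVP//B3LYP-D3(BJ)/def2-SVP in the gas phase was 31.7 kcal/mol too low.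

On to the geometry, starting with the hydrogen landing on C4: the computed path ends with C4-H2 at 1.10 Å at the product end of the path, and the saddle point has C4-H2 at 1.16 Å at the transition state. The forecast of 1.40 Å for C4-H2 was 0.24 Å too long. On the oxygen side the optimised structures give O2-H2 at 0.97 Å at the reactant end of the path and O2-H2 at 1.65 Å at the transition state. The new carbon-carbon contact comes with C8-C3 at 2.26 Å and C8-C3 at 1.53 Å at the product end of the path. The bond that the methyl leaves has C3-C5 at 1.53 Å at the reactant end of the path and C3-C5 at 1.87 Å at the transition state. The forecast of 2.15 Å for C3-C5 was 0.28 Å too long.

Bond orders are Wiberg bond orders in the IAO basis and charges are IAO charges, at B3LYP-D3(BJ)/def2-SVP. The travelling hydrogen carries 0.33 e on H2 at the reactant end of the path and 0.21 e on H2 at the transition state. At the alkene, C8 has -0.14 e on C8 at the reactant end of the path and 0.07 e on C8 at the transition state. The two forming bonds stand at a bond order of 0.73 for C4-H2 and a bond order of 0.34 for C8-C3. The two breaking bonds stand at a bond order of 0.16 for O2-H2 and a bond order of 0.63 for C3-C5. O2-H2 has covered 81% of the way to its product bond order, and C4-H2 has covered 76% of the way to its product bond order. On the carbon side, C3-C5 has covered 38% of the way to its product bond order, and C8-C3 has covered 34% of the way to its product bond order. The forecast that the hydrogen transfer would be less advanced than the carbon motion does not hold. Along the path the bonds change in one stage. On average the four forming and breaking bonds stand at 57% of their change in bond order at the transition state. The blind forecast that the transition state would be central holds: the saddle point is central.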